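Let us start with what the drawing gives us: `CC(C)Cc1cn[c:5]([O:3]/[CH:7]=[N:8]/C)nc1>>CC(C)Cc1cn[c:5]([N:8](C)[CH:7]=[O:3])nc1`. We are looking at a pyrimidine ring, and C5 is the ring carbon between its two nitrogens. C5 carries O3, O3 is bound to C7, C7 has one hydrogen and a double bond to N8, and N8 bears a methyl group. On the way to the product, C5-N8 forms and C5-O3 breaks. C7-N8 drops to a single bond and O3-C7 rises to a double bond, so a formyl group ends up on N8.

Now the one change. On the ring carbon opposite C5, this member has an isobutyl group; the other member, `C/N=C/Oc1ncc(-c2ccccc2Cl)cn1`, has a 2-chlorophenyl group in that place. That ring carbon gains or loses no bond, and it is next to no atom that does.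

The forecaster reasoned that the barrier would hang on how well the ring took up negative charge from the incoming nitrogen. It thought that the carbon opposite C5 would stand where this charge collected. It expected the isobutyl group to push electrons in slightly and the 2-chlorophenyl group to pull them out. The forecaster concluded that the 2-chlorophenyl member should have the lower barrier. It reasoned that the two ring nitrogens would do the main work in both members, and that the gap should therefore stay modest.

Unless the sentence names something else, read every energy as electronic energy at ωB97M-V/def2-TZVP on geometries from B3LYP-D3(BJ)/def2-SVP in the gas phase and every barrier as measured from the reactant at its lowest located minimum. As to direction, the blind forecast that the 2-chlorophenyl member would have the lower barrier holds: the barrier in electronic energy above the reactant at its lowest located minimum at ωB97M-V/def2-TZVP//B3LYP-D3(BJ)/def2-SVP in the gas phase for the 2-chlorophenyl member, 34.7 kcal/mol, is lower than that for the isobutyl member, 36.8 kcal/mol. In the calculation, the barrier in electronic energy above the reactant at its lowest located minimum at ωB97M-V/def2-TZVP//B3LYP-D3(BJ)/def2-SVP in the gas phase of the 2-chlorophenyl member lies 2.1 kcal/mol below that of the isobutyl member. The blind forecast of 2.0 kcal/mol for the gap by which the 2-chlorophenyl member would lie below the other, both barriers taken in electronic energy above the reactant at its lowest located minimum at ωB97M-V/def2-TZVP//B3LYP-D3(BJ)/def2-SVP in the gas phase, came out 0.1 kcal/mol too small, which counts as a hit.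

We turn to the transition state of each member. We ask about C5-N8, then about C5-O3, and then about the charges on C5, O3 and N8, with the two members side by side. By bond order is meant the Wiberg bond order in the IAO basis, by charge the IAO charge, at B3LYP-D3(BJ)/def2-SVP. The two members are about the same in the share of its change in bond order that C5-N8 has made, the share of its change in bond order that C5-O3 has made, the charge on C5, the charge on O3 and the charge on N8, all at the transition state. Along the path, the transition state is central in both members.

Where does the step end? At the end stand `CC(C)Cc1cnc(N(C)C=O)nc1` and `CN(C=O)c1ncc(-c2ccccc2Cl)cn1`, and the reaction energy in electronic energy between the reactant and the product, each at its lowest located minimum at ωB97M-V/def2-TZVP//B3LYP-D3(BJ)/def2-SVP in the gas phase for the isobutyl member, -23.6 kcal/mol, and that for the 2-chlorophenyl member, -24.2 kcal/mol, are about the same.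

For the method that built the geometries, the barrier in electronic energy above the reactant at its lowest located minimum at B3LYP-D3(BJ)/def2-SVP in the gas phase for the 2-chlorophenyl member, 33.6 kcal/mol, is lower than that for the isobutyl member, 35.3 kcal/mol.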